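Question: which bonds have to be made and broken in `N#CC[N:2]=[N+:5]=[N-:4].CCOC(=O)[C:1]#[CH:9]>>CCOC(=O)[c:1]1[n:4][n:5][n:2](CC#N)[cH:9]1`, and what barrier does the step have in two kinds of calculation on one set of geometries?

As drawn, from left to right, this step is a 1,3-dipolar cycloaddition of an azide to an alkyne.

N2-C9 and N4-C1 are the two bonds to be made, and each joins an end of the azide chain to an end of the alkyne. None has to be broken outright: N2-N5, N5-N4 and C9-C1 all remain as bonds, and the order of each goes down.

In the azide the chain runs N2, N5, N4, with a formal positive charge on the central N5 and a formal negative charge on the terminal N4. N2 carries the one substituent of the chain, a methylene group that bears a cyano group. N4 is bonded to N5 alone. In the alkyne, C1 and C9 share the triple bond. C1 carries an ethyl ester group through its carbonyl carbon, and C9 carries a hydrogen. The two ends of each partner therefore differ. The pairing as drawn joins the substituted nitrogen N2 to the hydrogen-bearing carbon C9, and the terminal nitrogen N4 to the ester-bearing carbon C1. The cyano group and the ester group stand outside the reacting atoms, and none of their bonds is among those that change.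

At the saddle point the reacting atoms N2, N5, N4, C1 and C9 form a ring of five atoms.

The product holds a new five-membered ring, closed by N2-C9 and N4-C1. In it N2 bears the methylene group with its cyano group, C1 bears the ester group, C9 bears its hydrogen, and the formal charges of the azide are gone.

Barriers from the separated molecules, in electronic energy, in the gas phase, on geometries optimised at B3LYP-D3(BJ)/def2-SVP. At B3LYP-D3(BJ)/def2-SVP this step's barrier is 11.4 kcal/mol, at B3LYP-D3(BJ)/def2-TZVP 14.9 kcal/mol: a move by +3.5 kcal/mol. Of its class 125 steps are computed alike: for them that move has a median of +3.6 kcal/mol, and eight of ten lie between +3.0 kcal/mol and +4.8 kcal/mol: this step lies inside that span. For a next step of this class computed alike: add the class's median to the barrier at B3LYP-D3(BJ)/def2-SVP and allow for 1.2 kcal/mol: so near the sum came to the barrier at B3LYP-D3(BJ)/def2-TZVP in eight of ten or more of these steps. On this step itself 11.4 kcal/mol with the median added gives 15.0 kcal/mol, 0.1 kcal/mol from the 14.9 kcal/mol at B3LYP-D3(BJ)/def2-TZVP: within that allowance.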